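What exactly is "the barrier" for this azide and this alkyne, when I keep seeing several numbers for one step?

Take the drawing first, and read it slowly: `COC(=O)[N:3]=[N+:8]=[N-:2].C[C:4]#[C:9]c1ccco1>>COC(=O)[n:3]1[n:8][n:2][c:4](C)[c:9]1-c1ccco1`. The azide carries a methoxycarbonyl group on N3, the alkyne carries a methyl group on C4, and a furan ring sits on C9. N3-C9 and N2-C4 are the two bonds that form. The product holds a new five-membered ring of three nitrogens and two carbons. The step drawn here, read from left to right, is a 1,3-dipolar cycloaddition of an azide to an alkyne.

Before any calculation, what could one say from these structures alone? The forecaster reasoned that the ester group would make N2 the electrophilic end of the azide. It reasoned that the furan would make C4 the nucleophilic end of the alkyne. That pairing should lower the barrier somewhat relative to unactivated partners. The forecaster expected the internal alkyne and the furan beside the ester-bearing nitrogen to keep the barrier up. The forecaster reasoned that trading two pi bonds for two sigma bonds in a new ring would make the reaction energy strongly negative.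

Now to your question. One saddle point can carry several correct numbers, so we need to fix a starting convention and then move away from it one choice at a time. The setting, unless another is named: electronic energy, ωB97M-V/def2-TZVP//B3LYP-D3(BJ)/def2-SVP, the gas phase, with a barrier measured from the separated molecules.

Start from the bare electronic energy, where the calculation gives a 21.9 kcal/mol barrier in electronic energy above the separated molecules at ωB97M-V/def2-TZVP//B3LYP-D3(BJ)/def2-SVP in the gas phase. The blind forecast of 22.0 kcal/mol for the barrier in electronic energy above the separated molecules at ωB97M-V/def2-TZVP//B3LYP-D3(BJ)/def2-SVP in the gas phase came out 0.1 kcal/mol too high, which counts as a hit.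

Next, take the kinds of energy in turn. Zero-point energy brings a 22.3 kcal/mol barrier in electronic energy with zero-point energy above the separated molecules at ωB97M-V/def2-TZVP//B3LYP-D3(BJ)/def2-SVP in the gas phase. Enthalpy brings a 22.1 kcal/mol barrier in enthalpy above the separated molecules at ωB97M-V/def2-TZVP//B3LYP-D3(BJ)/def2-SVP in the gas phase.

The free energy of activation is the difference in free energy between the saddle point and the starting molecules, the quantity that enters a rate expression. Here the calculation arrives at a 34.6 kcal/mol barrier in free energy (harmonic, 1 atm) above the separated molecules at ωB97M-V/def2-TZVP//B3LYP-D3(BJ)/def2-SVP in the gas phase. A separate treatment of the low modes gives a 35.8 kcal/mol barrier in free energy (low modes after Grimme, 1 atm) above the separated molecules at ωB97M-V/def2-TZVP//B3LYP-D3(BJ)/def2-SVP in the gas phase. The standard state is the remaining choice, with a 32.7 kcal/mol barrier in free energy (harmonic, 1 M) above the separated molecules at ωB97M-V/def2-TZVP//B3LYP-D3(BJ)/def2-SVP in the gas phase and a 33.9 kcal/mol barrier in free energy (low modes after Grimme, 1 M) above the separated molecules at ωB97M-V/def2-TZVP//B3LYP-D3(BJ)/def2-SVP in the gas phase.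

Now hold the structures still and vary the level of theory. On the geometries optimised at B3LYP-D3(BJ)/def2-SVP, the saddle point's and those of the minima on both sides, the barrier in electronic energy above the separated molecules in the gas phase comes to 14.8 kcal/mol at B3LYP-D3(BJ)/def2-SVP, 22.3 kcal/mol at M06-2X/6-311+G(d,p), 21.4 kcal/mol at ωB97X-D/6-311+G(d,p), 20.0 kcal/mol at ωB97X-D/def2-SVP and 21.9 kcal/mol at ωB97M-V/def2-TZVP. Each of the other levels can also be set against the one that made the geometries. With B3LYP-D3(BJ)/def2-SVP as the reference, M06-2X/6-311+G(d,p)//B3LYP-D3(BJ)/def2-SVP gives a barrier, counted from the separated molecules, that is 7.5 kcal/mol higher, in electronic energy in the gas phase. With B3LYP-D3(BJ)/def2-SVP as the reference, ωB97X-D/6-311+G(d,p)//B3LYP-D3(BJ)/def2-SVP gives a barrier, counted from the separated molecules, that is 6.6 kcal/mol higher, in electronic energy in the gas phase. With B3LYP-D3(BJ)/def2-SVP as the reference, ωB97X-D/def2-SVP//B3LYP-D3(BJ)/def2-SVP gives a barrier, counted from the separated molecules, that is 5.2 kcal/mol higher, in electronic energy in the gas phase.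

Last come the continuum solvent models, two for each solvent. Going from the gas phase to a conductor-like polarizable continuum model of acetonitrile at B3LYP-D3(BJ)/def2-SVP, in electronic energy, raises the barrier, counted from the separated molecules, by 1.5 kcal/mol. Going from the gas phase to the SMD (solvation model based on density) continuum model of acetonitrile at B3LYP-D3(BJ)/def2-SVP, in electronic energy, moves the barrier, counted from the separated molecules, by 0.8 kcal/mol: the two values count as about the same. Going from the gas phase to a conductor-like polarizable continuum model of toluene at B3LYP-D3(BJ)/def2-SVP, in electronic energy, moves the barrier, counted from the separated molecules, by 0.9 kcal/mol: the two values count as about the same. Going from the gas phase to the SMD (solvation model based on density) continuum model of toluene at B3LYP-D3(BJ)/def2-SVP, in electronic energy, moves the barrier, counted from the separated molecules, by 0.2 kcal/mol: the two values count as about the same.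

That leaves the question of where the step leads. The path has a reaction energy of -56.5 kcal/mol in electronic energy between the minima at the two ends of the path at ωB97M-V/def2-TZVP//B3LYP-D3(BJ)/def2-SVP in the gas phase. The same path shows a reaction energy of -54.7 kcal/mol in electronic energy between the minima at the two ends of the path at B3LYP-D3(BJ)/def2-SVP in the gas phase. The two sides give a reaction energy of -62.6 kcal/mol in electronic energy between the separate, relaxed molecules of the two sides at ωB97M-V/def2-TZVP//B3LYP-D3(BJ)/def2-SVP in the gas phase. The blind forecast of -60.0 kcal/mol for the reaction energy in electronic energy between the separate, relaxed molecules of the two sides at ωB97M-V/def2-TZVP//B3LYP-D3(BJ)/def2-SVP in the gas phase came out 2.6 kcal/mol too high.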